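In `C([CH2:4][n:6]1[c:5](-[c:7]2[cH:1]cc(OC)c3cccc[c:2]32)[cH:3]nc1)Nc1cccc2ccccc21`, case A, an imidazole ring is joined through the bond C5-C7 to a naphthalene ring system, which carries a methoxy group across the ring from C7. N6 of the imidazole bears a two-carbon chain ending in an amine nitrogen, and that nitrogen is attached to a second naphthalene. In `O1[C@H](C[CH2:11][n:17]2[c:14]([cH:10]cc2C)-[c:12]2[cH:9]ccc[c:13]2[O:15]C)C[C@@H](O)CC1=O`, case B, a pyrrole ring is joined through the bond C12-C14 to a benzene ring. The pyrrole holds a methyl group on its other carbon beside N17, and N17 bears a two-carbon chain ending at a six-membered lactone ring with a hydroxy group.

Each shows the passage of two joined aromatic rings through one plane. Each axis links a five-membered ring containing nitrogen to a six-membered ring of carbons. Behind both energies and geometries stands the neural network potential OrbMol v2.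

Of the four atoms beside the axis of case A, N6 bears a methylene carbon, C3 bears a hydrogen, C2 belongs to a fused ring and C1 bears a hydrogen. Of the four atoms beside the axis of case B, C13 bears a methoxy group, C9 bears a hydrogen, N17 bears a methylene carbon and C10 bears a hydrogen. The two sets share a ring nitrogen carrying the chain and two flanking carbons with hydrogens; they part at the fourth flanking atom, a ring fusion in one and an ether-bearing carbon in the other. These molecules differ in more than the groups next to the axis. Away from the axis, case A has its methoxy group and amine-linked naphthalene, and case B its methyl group and lactone.

Bringing the rings into one plane sets the flanking atoms face to face in pairs. In the flat form of case A N6 lines up with C1, and C3 with C2. C2 is a fusion carbon, and its neighbour in the second ring carries a hydrogen of its own. The angle between the two ring planes of case A moves from about 60° through 3° in the transition state to about 55°. Where N6 of case A passes C1, H4···H1 closes to 1.74 Å at the saddle point. The measure is gas-phase electronic energy, from the starting form. Turning the rings requires a climb of 15.0 kcal/mol to the saddle point for case A. A single starting conformer stands behind each barrier. The step of case A ends 1.6 kcal/mol above its start.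

At the saddle point C13 of case B faces C10 and C9 faces N17. The angle between the two ring planes of case B reads 2° in the transition state, against about 60° in the first minimum and about 80° in the second minimum. At the saddle point the torsion C13-C12-C14-N17 of case B comes to -178°. Where C13 of case B passes C10, the nearest approach is O15···H10 at 2.10 Å. Where C9 of case B passes N17, H9···H11 closes to 1.78 Å at the transition state. C12-C14 of case B reads 1.48 Å in the transition structure, against 1.47 Å in the first minimum and 1.48 Å in the second minimum. The angle C12-C14-N17 of case B reads 126° at the transition state, against 123° in the first minimum and 122° in the second minimum. The same motion requires a climb of 9.0 kcal/mol to the saddle point for case B, set against 7.8 kcal/mol for the reverse step of case B. The second minimum of case B sits 1.2 kcal/mol above the first.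

Each molecule has a single located transition state here, and others may exist. Each profile runs from its starting form across that saddle to the form on the far side of the turn. The potential was trained to match ωB97M-V/def2-TZVPD. In both saddle geometries, each flanking atom with a group or fused ring meets a flanking carbon with a hydrogen. Case A has the higher barrier, 6.0 kcal/mol above that of case B.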